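In `CC(=O)/[CH:5]=[N+:3](/C)[O-:7].COC[N:9]=[CH2:8]>>COC[N:9]1[O:7][N:3](C)[C@@H:5](C(C)=O)[CH2:8]1`, C5-C8 and O7-N9 are the new bonds, while C5-N3 and C8-N9 each drop to a single bond. As drawn, from left to right, this step is a 1,3-dipolar cycloaddition of a nitrone to an imine. This way round is one of two ways in which these two partners could add; calculation alone does not settle which way such partners take in an experiment. The nitrone `CC(=O)/[CH:5]=[N+:3](/C)[O-:7]` carries a formal positive charge on N3 and a formal negative charge on O7, with a methyl group on N3. Its carbon C5 bears one hydrogen and an acetyl group. The imine `COC[N:9]=[CH2:8]` offers a methylene end, C8, and a nitrogen, N9, that bears a methoxymethyl group. The product `COC[N:9]1[O:7][N:3](C)[C@@H:5](C(C)=O)[CH2:8]1` is a neutral five-membered ring in which O7 stands between N3 and N9, and C8 between C5 and N9. C5 is a stereocentre in the product as drawn. At the saddle point the reacting atoms form a ring of five atoms, in the exo arrangement, with the methoxymethyl group on N9 pointing away from N3, and in the s-trans arrangement of the carbonyl group on C5. A solvent model enters by single points alone, on the geometries optimised in the gas phase; barriers are told in electronic energy, at B3LYP-D3(BJ)/def2-SVP; every barrier is taken from the separated molecules. This step has a barrier of 15.0 kcal/mol in the gas phase and one of 16.5 kcal/mol in a conductor-like polarizable continuum model of toluene; the shift with the change of medium is +1.5 kcal/mol. Across the 63 steps counted in this class, the shift of the barrier has +1.9 kcal/mol as its median and +1.2 kcal/mol to +2.5 kcal/mol as the span of eight in ten; this step does not belong to those counted and lies within that span; most steps with a note of their own were left out of such counts, and so was this one. If a further step of this class is in question, to get the barrier in the conductor-like model of toluene, add 1.9 kcal/mol to the one in the gas phase, plus or minus 0.7 kcal/mol, the span's greatest distance from the median; no error of a continuum model is in that margin, only the spread of the shift. On the present step 15.0 kcal/mol plus 1.9 kcal/mol comes out at 16.9 kcal/mol; in the conductor-like model of toluene the calculation finds 16.5 kcal/mol; the two lie 0.4 kcal/mol apart, inside the margin; had nothing been added, 1.5 kcal/mol would lie between the two.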